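The forecaster saw two drawn structures, the list of bonds that change, the method and the medium. It saw no energy, no distance and no charge from the calculation. The drawn reaction is `CC[O-:2].C[S+:9](C)[CH3:7]>>CC[O:2][CH3:7].C[S:9]C`. As for the names used from here on, partner A is `CC[O-:2]`, which bears O2, and partner B is `C[S+:9](C)[CH3:7]`, which bears C7 and S9. The anion bears a formal negative charge on oxygen, and the cation bears a formal positive charge on a sulfur atom that carries three methyl groups. One of these methyl carbons is C7. O2-C7 forms and C7-S9 breaks, and the products as drawn are an ether, `CCOC`, and a sulfide, `CSC`, both without formal charge.

The forecaster pictured a bimolecular substitution at the methyl carbon. It reasoned that the oxygen would approach from the side opposite to the sulfur. The forecaster argued that charge would be cancelled in this step and that none would be created, since an anion and a cation combine to two neutral molecules. The attraction between the ions was expected to persist in part even in a polar medium. The forecaster judged the alkoxide a strong and basic nucleophile, and it thought that the methyl carbon would offer an open path for the approach. In the forecaster's view the departing sulfide should be a very good leaving group, because the electrons that it takes along would only neutralise the sulfur. The forecaster concluded that the climb from the separated ions should be a low one.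

For the geometry the forecaster reasoned from the energy balance. It expected the step to release much energy, since a strong carbon-oxygen bond would replace a weak carbon-sulfur bond of a cation. The forecaster inferred that the saddle point should come early on the path. The bond to sulfur was expected to be stretched only somewhat beyond its normal length, while the contact to oxygen should still be long against the length of the finished bond.

The geometry comes before the energies. On the side of the breaking bond, the optimised path has a C7-S9 distance of 1.81 Å at the reactant end of the path, and the saddle point has a C7-S9 distance of 2.15 Å at the transition state. For this stretched bond, the forecast of 2.20 Å for C7-S9 is 0.05 Å longer than the calculated value and counts as a hit. On the side of the forming bond, the saddle point shows an O2-C7 distance of 2.15 Å, and the finished ether has an O2-C7 distance of 1.42 Å at the product end of the path. The blind forecast of 2.10 Å for O2-C7 at the transition state is 0.05 Å shorter than the calculated value and counts as a hit.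

How much bonding stands behind these distances is a matter of bond orders, and a convention is needed: the charges are IAO charges and the bond orders are of Wiberg's kind, in the IAO basis, at B3LYP-D3(BJ)/ma-def2-SVP (with p functions on hydrogen). The two partial bonds to the methyl carbon carry a bond order of 0.31 for O2-C7 at the transition state and a bond order of 0.62 for C7-S9. Set against the whole change of each bond, O2-C7 stands at 30% of its change in bond order, and C7-S9 stands at 38% of its change in bond order. In the calculation, on average the two forming and breaking bonds stand at 34% of their change in bond order. Where the saddle point lies on the path: the blind forecast that the transition state would be early holds: this is an early transition state.

The charges are read atom by atom, reactant end beside saddle point. Oxygen carries a charge of -0.92 e on O2 at the reactant end of the path and a charge of -0.81 e on O2 at the transition state. Sulfur carries a charge of 0.80 e on S9 at the reactant end of the path and a charge of 0.45 e on S9 at the transition state. Counted over the whole molecule, partner A has given up 0.26 e of charge at the transition state.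

There remain the energies, and their convention is fixed once: what follows is electronic energy at PBE0-D3(BJ)/def2-TZVP on geometries from B3LYP-D3(BJ)/ma-def2-SVP (with p functions on hydrogen) in a conductor-like polarizable continuum model of acetonitrile wherever nothing else is named, with each barrier counted from the separated molecules; the geometries were optimised in that medium too. Between the two sides the calculation finds a reaction energy of -43.2 kcal/mol in electronic energy between the separate, relaxed molecules of the two sides at PBE0-D3(BJ)/def2-TZVP//B3LYP-D3(BJ)/ma-def2-SVP (with p functions on hydrogen) in a conductor-like polarizable continuum model of acetonitrile. The climb to the saddle point comes out as a barrier of 5.7 kcal/mol in electronic energy above the separated molecules at PBE0-D3(BJ)/def2-TZVP//B3LYP-D3(BJ)/ma-def2-SVP (with p functions on hydrogen) in a conductor-like polarizable continuum model of acetonitrile. On its height, the blind forecast of 8.0 kcal/mol for the barrier in electronic energy above the separated molecules at PBE0-D3(BJ)/def2-TZVP//B3LYP-D3(BJ)/ma-def2-SVP (with p functions on hydrogen) in a conductor-like polarizable continuum model of acetonitrile lies 2.3 kcal/mol over the calculated value.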